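Which bonds have to be made and broken, label by label, in `CCc1cccc[c:3]1-[c:4]1[n:9][o:7][c:1](=O)[o:6]1>>CCc1cccc[c:3]1[N:9]=[C:4]=[O:6].O=[C:1]=[O:7]`? The step drawn here, read from left to right, is a loss of carbon dioxide from a dioxazolone to an isocyanate (the Lossen type). One bond forms, C3-N9, and three break: C3-C4, N9-O7 and C1-O6.

What are you looking at on the left? It is a single molecule with two rings, joined by the bond C3-C4. One is a benzene ring, and C3 is one of its six carbons. The ring carbon next to C3 bears an ethyl group, so that group stands ortho to the link between the rings. The other ring has five members: C4, N9, O7, C1 and O6. Which atoms are neighbours in it? N9 is bonded to O7 and to C4, and O6 is bonded to C4 and to C1, so C1 sits between the two ring oxygens. C1 also bears a carbonyl oxygen outside the ring, which carries no label. C4 bears the benzene ring, N9 and O6, and it has no hydrogen.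

What is new on the right? There are two molecules now, and the five-membered ring is gone. C1 and O7 make up carbon dioxide, `O=[C:1]=[O:7]`, in which O7-C1 rises to a double bond beside the carbonyl group that C1 already had. The other product is the isocyanate, `CCc1cccc[c:3]1[N:9]=[C:4]=[O:6]`. In it C3 bears N9 in place of C4, C4-O6 rises to a double bond, and C4 stands between N9 and O6 as the shared atom of two double bonds. The ethyl group stays on its ring carbon, ortho to the new nitrogen.

B3LYP-D3(BJ)/def2-SVP, gas phase, for energies, geometries and harmonic frequencies alike; in this class one molecule passes through the saddle point, and both barriers count from the reactant at its lowest located minimum. Vibrations keep half a quantum each even at absolute zero: the zero-point energy; its change on the way to the saddle point goes into the barrier. 38.9 kcal/mol in electronic energy, 35.7 kcal/mol with zero-point energy: a correction of -3.2 kcal/mol. Four in five of 233 counted reactions of the class show a correction from -3.3 kcal/mol to -3.0 kcal/mol, median -3.2 kcal/mol. Among these reactions a correction of -3.2 kcal/mol brought the electronic barrier to the one with zero-point energy, within a margin of 0.2 kcal/mol, in at least four cases in five. Here: 35.7 kcal/mol with the median correction, 35.7 kcal/mol by the calculation: 0.0 kcal/mol apart, inside the margin.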